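Notes to self on the ring opening of `CO[C@@H]1[C@@H:6]2[CH2:1][CH2:5][C@H:9]12` to `COC([CH:6]=[CH2:1])[CH:9]=[CH2:5]`.

Start with what the drawing shows. The reactant is a three-membered ring fused to a four-membered ring. C6 and C9 are the two carbons shared by both rings. Each of them is also bonded to the carbon that bears the methoxy group, and that carbon is the third member of the small ring. C1 and C5 are the two methylene carbons, C1 attached to C6 and C5 attached to C9. In the product the methoxy-bearing carbon still holds on to C6 and C9, now as the middle carbon between two vinyl groups. C9-C6 breaks, and C5-C1 breaks. C1-C6 rises to a double bond, and C9-C5 rises to a double bond. No bond forms. The methoxy group sits next to the reacting atoms, on a carbon that keeps all its neighbours.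

What would one say from the structures alone? The forecaster reasoned that C9-C6, being shared by both rings, should be the weakest bond and should stretch first. It reasoned that C6 and C9 would then turn into radical-like centres, and that only then would C5-C1 have cause to give way. The forecaster thought that a cleavage of both bonds at once would be electronically disfavoured, so it expected a path in two stages. The saddle point was expected to belong to the C9-C6 stretch alone, with the second cleavage to come on the far side of it. The forecaster argued that the transition state should therefore be early, since the remaining geometric change would come afterwards. The barrier, in the forecaster's view, should be the price of opening one bond of such a fused bicycle.

Now along the computed path. Conventions once: the level is B3LYP-D3(BJ)/def2-SVP in the gas phase and the energies are given in electronic energy, unless something else is named; a barrier is counted from the minimum at the reactant end of the path; and by bond order is meant the Wiberg bond order in the IAO basis.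

The thing to watch is the four-membered ring made of C6, C1, C5 and C9, which is also the ring of reacting atoms at the transition state. Look at its two opposite sides on the way up: at 53% of the stretch of the path in which the bonds change the electronic energy at B3LYP-D3(BJ)/def2-SVP in the gas phase is 72.0 kcal/mol above the minimum at the reactant end of the path, with C9-C6 at 1.94 Å (bond order 0.53), C5-C1 at 1.91 Å (0.73).

Where is the top? The calculation places it as follows: the transition state lies at 74% of the stretch of the path in which the bonds change. On its position, the blind forecast that the transition state would be early does not hold: judged by how far the bond changes have come, the transition state is late.

How high is it? The climb comes out as a barrier of 80.5 kcal/mol in electronic energy above the minimum at the reactant end of the path at B3LYP-D3(BJ)/def2-SVP in the gas phase. A single-point check on the same geometry yields a barrier of 82.8 kcal/mol in electronic energy above the minimum at the reactant end of the path at ωB97M-V/def2-TZVP//B3LYP-D3(BJ)/def2-SVP in the gas phase. For the height, the blind forecast of 41.0 kcal/mol for the barrier in electronic energy above the minimum at the reactant end of the path at B3LYP-D3(BJ)/def2-SVP in the gas phase lies 39.5 kcal/mol under the calculated value.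

What about the sequence of the two cleavages? C9-C6 is half changed at 58% of the stretch of the path in which the bonds change, and C5-C1 is half changed at 67% of that stretch. The blind forecast that C9-C6 would change before C5-C1 along the path has the numbers leaning in its favour: they put C9-C6 ahead, though not by enough on every measure for a firm call.

Does the path pause anywhere between the two ends? Regarding its shape, the forecast that the path would run in two stages does not hold: the path has a single stage.

Finally, check the same two sides of the ring close to the product end of the stretch: at 98% of the stretch of the path in which the bonds change the electronic energy at B3LYP-D3(BJ)/def2-SVP in the gas phase is 71.6 kcal/mol above the minimum at the reactant end of the path, with C9-C6 at 2.10 Å (bond order 0.04), C5-C1 at 2.28 Å (0.08).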